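The azide `C=C[N:6]=[N+:2]=[N-:1]` carries a vinyl group on N6, while N1 at the other end of its nitrogen chain bears no substituent. The alkyne `CC(=O)OCC[C:9]#[CH:8]` has a hydrogen on C8 and, on C9, a two-carbon chain that ends in the oxygen of an ester group.

What do these two make? The step as drawn is `C=C[N:6]=[N+:2]=[N-:1].CC(=O)OCC[C:9]#[CH:8]>>C=C[n:6]1[n:2][n:1][cH:8][c:9]1CCOC(C)=O`. N6-C9 forms, and N1-C8 forms. The drawn product holds a ring of five atoms, with the vinyl group and the ester-bearing chain on neighbouring positions. As drawn, from left to right, this step is a 1,3-dipolar cycloaddition of an azide to an alkyne.

How hard should that be? From the structures one would expect the alkyne to be an unactivated partner, with its ester group too remote to take part. The forecaster reasoned that the vinyl group would neither strongly raise nor strongly lower the barrier. It expected a large frontier orbital gap and a distortion of the linear azide and alkyne toward their ring geometries. The adjacent vinyl group and alkyl chain should add a little to that cost. The forecaster concluded that this pair would be a slow thermal case.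

What should the step release? The forecaster reasoned that two strong sigma bonds would replace two weak pi bonds. It expected an exothermic step, with the loss of conjugation between the vinyl group and the azide tempering the gain slightly.

How high is the barrier, then? The setting, unless another is named: electronic energy, ωB97M-V/def2-TZVP//B3LYP-D3(BJ)/def2-SVP, the gas phase, with a barrier measured from the separated molecules. The calculation arrives at a barrier that comes to 18.0 kcal/mol in electronic energy above the separated molecules at ωB97M-V/def2-TZVP//B3LYP-D3(BJ)/def2-SVP in the gas phase. Concerning the height of the saddle point, the blind forecast of 27.0 kcal/mol for the barrier in electronic energy above the separated molecules at ωB97M-V/def2-TZVP//B3LYP-D3(BJ)/def2-SVP in the gas phase turned out 9.0 kcal/mol too high.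

From where else can the count start? The two partners also meet in a complex at the reactant end of the path. That zero yields a barrier that comes to 23.9 kcal/mol in electronic energy above the complex of the two partners at ωB97M-V/def2-TZVP//B3LYP-D3(BJ)/def2-SVP in the gas phase. How far apart do the two zeros lie? Counted from the complex of the two partners the barrier in electronic energy at B3LYP-D3(BJ)/def2-SVP in the gas phase is 8.2 kcal/mol higher than counted from the separated molecules. One caution: in a basis of this size each partner borrows the other's basis functions once the two are close, which lowers the complex and the transition state by a few kcal/mol against the separated molecules (basis-set superposition).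

What do other levels make of the same structures? One set of structures, the saddle point and the minima on both sides as optimised at B3LYP-D3(BJ)/def2-SVP, gives a barrier in electronic energy above the separated molecules in the gas phase of 10.7 kcal/mol at B3LYP-D3(BJ)/def2-SVP, 9.6 kcal/mol at B3LYP-D3(BJ)/6-31G(d), 20.6 kcal/mol at M06-2X/def2-TZVP and 18.0 kcal/mol at ωB97M-V/def2-TZVP. Taken as a shift, in electronic energy in the gas phase, the change from B3LYP-D3(BJ)/def2-SVP to B3LYP-D3(BJ)/6-31G(d)//B3LYP-D3(BJ)/def2-SVP lowers the barrier, counted from the separated molecules, by 1.1 kcal/mol. For the second comparison, in electronic energy in the gas phase, the change from B3LYP-D3(BJ)/def2-SVP to M06-2X/def2-TZVP//B3LYP-D3(BJ)/def2-SVP raises the barrier, counted from the separated molecules, by 9.9 kcal/mol.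

What does a surrounding continuum do to the count? The barrier, counted from the separated molecules, rises by 2.6 kcal/mol on the way from the gas phase into a conductor-like polarizable continuum model of acetonitrile, at B3LYP-D3(BJ)/def2-SVP, in electronic energy, and the barrier, counted from the separated molecules, rises by 1.5 kcal/mol on the way from the gas phase into the SMD (solvation model based on density) continuum model of acetonitrile, at B3LYP-D3(BJ)/def2-SVP, in electronic energy. The barrier, counted from the separated molecules, rises by 1.5 kcal/mol on the way from the gas phase into a conductor-like polarizable continuum model of toluene, at B3LYP-D3(BJ)/def2-SVP, in electronic energy, and the barrier, counted from the separated molecules, moves by 0.4 kcal/mol on the way from the gas phase into the SMD (solvation model based on density) continuum model of toluene, at B3LYP-D3(BJ)/def2-SVP, in electronic energy: the two values count as about the same.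

Where does the step lead? The step has a reaction energy that comes to -73.3 kcal/mol in electronic energy between the separate, relaxed molecules of the two sides at ωB97M-V/def2-TZVP//B3LYP-D3(BJ)/def2-SVP in the gas phase. The blind forecast of -56.0 kcal/mol for the reaction energy in electronic energy between the separate, relaxed molecules of the two sides at ωB97M-V/def2-TZVP//B3LYP-D3(BJ)/def2-SVP in the gas phase turned out 17.3 kcal/mol too high. The path has a reaction energy that comes to -67.5 kcal/mol in electronic energy between the minima at the two ends of the path at ωB97M-V/def2-TZVP//B3LYP-D3(BJ)/def2-SVP in the gas phase. The path also has a reaction energy that comes to -65.4 kcal/mol in electronic energy between the minima at the two ends of the path at B3LYP-D3(BJ)/def2-SVP in the gas phase.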